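Notes to self on this step, starting from the drawing: `C[C:4]1=[CH:8][CH:13]=[C:6](c2ccco2)[CH2:12][CH2:1]1.[CH2:7]=[CH2:5]>>C[c:4]1[cH:8][cH:13][c:6](-c2ccco2)[cH:12][cH:1]1.[CH3:7][CH3:5]`

The reactant `C[C:4]1=[CH:8][CH:13]=[C:6](c2ccco2)[CH2:12][CH2:1]1` is a six-membered ring. C4 carries the methyl group and C6 carries the furan ring. C4-C8 and C13-C6 are drawn double, linked through C8-C13. The two remaining ring carbons, C12 and C1, are bonded to each other: C12 stands next to C6, the carbon with the furan ring, and C1 stands next to C4, the carbon with the methyl group. Each of them has two hydrogens as drawn, and one of each pair leaves, H12 from C12 and H1 from C1. The other reactant, `[CH2:7]=[CH2:5]`, is C7 and C5 joined by a double bond.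

As drawn, from left to right, this step is a transfer of two hydrogens from a dihydroarene to an alkene, drawn as one step.

Comparing the two sides: H12-C12 and C1-H1 break, H12-C7 and H1-C5 form, and C7-C5 drops to a single bond. The ring comes out as the benzene ring of `C[c:4]1[cH:8][cH:13][c:6](-c2ccco2)[cH:12][cH:1]1`, with the furan ring still on C6 and the methyl group still on C4, and the alkene comes out as `CC`.

Two conventions for what comes next. For everything below, here the level is B3LYP-D3(BJ)/def2-SVP in the gas phase, energies are told in electronic energy and a barrier is measured from the complex of the two partners, save where something else is named. Also, the bond orders are of Wiberg's kind, in the IAO basis.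

The path runs in one stage. The atoms to keep an eye on are H12, leaving C12 for C7, and H1, leaving C1 for C5: once 50% of the stretch of the path in which the bonds change lies behind, the electronic energy at B3LYP-D3(BJ)/def2-SVP in the gas phase has come to 27.5 kcal/mol above the complex of the two partners; H12-C7 measures 1.50 Å (bond order 0.33), H1-C5 measures 1.48 Å (0.35), H12-C12 measures 1.26 Å (0.60), C1-H1 measures 1.28 Å (0.58).

Where does the transition state lie? 52% of the stretch of the path in which the bonds change lies before the transition state. How high is it? The climb comes out as a barrier of 27.8 kcal/mol in electronic energy above the complex of the two partners at B3LYP-D3(BJ)/def2-SVP in the gas phase. Beside it stands a barrier of 37.4 kcal/mol in electronic energy above the complex of the two partners at ωB97M-V/def2-TZVP//B3LYP-D3(BJ)/def2-SVP in the gas phase. How far have the four forming and breaking bonds come there? Early or late is judged here by the bond orders: on average the four forming and breaking bonds have come 41% of their way at the transition state (early under 40%, late over 60%), which makes it central; the place on the way, in per cent of the stretch, is a second measure.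

Do the bonds change together or one after the other? Along the path C1-H1 and H12-C12 change together, and along the path H1-C5 and H12-C7 change together. Which of the two forming bonds, H1-C5 or H12-C7, has come further at the transition state? H1-C5 and H12-C7 are about equally far along at the transition state. And of the two breaking bonds, C1-H1 or H12-C12? At the transition state, C1-H1 and H12-C12 are about equally far along.

Then look at H12 and H1 again, now on the side of C7 and C5: once 95% of the stretch of the path in which the bonds change lies behind, the electronic energy at B3LYP-D3(BJ)/def2-SVP in the gas phase has come to 16.3 kcal/mol below the complex of the two partners; H12-C7 measures 1.09 Å (bond order 0.90), H1-C5 measures 1.09 Å (0.91), H12-C12 measures 1.83 Å (0.06), C1-H1 measures 1.84 Å (0.05).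

From the point at 95% of that stretch the energy has 22.5 kcal/mol yet to fall to the minimum at the product end of the path. The step has a -38.8 kcal/mol reaction energy in electronic energy between the minima at the two ends of the path at B3LYP-D3(BJ)/def2-SVP in the gas phase.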